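Two dienes meet one imine, `C/[N:3]=[CH:1]/C1OCCO1`. Its carbon C1 carries the dioxolane ring and its nitrogen N3 carries a methyl group. One diene is `[CH2:4]=[CH:6][CH:9]=[CH2:8]`, the hydrogen member; the other is `O=[N+]([O-])/[CH:8]=[CH:9]/[CH:6]=[CH2:4]`, the nitro member. Drawn for the hydrogen member, the reaction is `[CH2:4]=[CH:6][CH:9]=[CH2:8].C/[N:3]=[CH:1]/C1OCCO1>>C[N:3]1[CH2:8][CH:9]=[CH:6][CH2:4][C@@H:1]1C1OCCO1`. C4-C1 forms, C8-N3 forms, and a six-membered ring closes in each member.

What differs between the two, and where? The group on C8 differs: a hydrogen in one member, a nitro group in the other. C8 gains a bond, and the group sits directly on this reacting atom. C4, the other reacting end of the diene, carries two hydrogens in both members.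

What should the nitro group do to the barrier? The forecaster reasoned that plain butadiene and this unactivated imine should give a large orbital gap and a high barrier. It expected the nitro group to lower the unoccupied orbital of the diene and, mistakenly, to concentrate acceptor character on C8; a nitro group there in fact makes the far carbon, C4, the electrophilic end. The forecaster expected polarization through C8-N3 to follow from its mistaken premise. It also expected a weaker donor capacity of the diene to count against the bond at C4-C1. The forecaster judged that the polarization would outweigh this loss. It expected the nitro member to be the easier reaction, and it guessed a size for the gap.

Unless something else is named, barriers are counted from the separated molecules and given in electronic energy, in the gas phase, at ωB97M-V/def2-TZVP//B3LYP-D3(BJ)/def2-SVP. The blind forecast that the nitro member would have the lower barrier holds: the barrier in electronic energy above the separated molecules at ωB97M-V/def2-TZVP//B3LYP-D3(BJ)/def2-SVP in the gas phase for the hydrogen member, 21.6 kcal/mol, is higher than that for the nitro member, 18.5 kcal/mol. In the calculation, the barrier in electronic energy above the separated molecules at ωB97M-V/def2-TZVP//B3LYP-D3(BJ)/def2-SVP in the gas phase of the nitro member lies 3.1 kcal/mol below that of the hydrogen member. The blind forecast of 3.0 kcal/mol for the gap by which the nitro member would lie below the other, both barriers taken in electronic energy above the separated molecules at ωB97M-V/def2-TZVP//B3LYP-D3(BJ)/def2-SVP in the gas phase, came out 0.1 kcal/mol too small, which counts as a hit.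

What do the two transition states look like at the atom that carries the group? The bond to ask about is C8-N3. By bond order is meant the Wiberg bond order in the IAO basis, at B3LYP-D3(BJ)/def2-SVP. The optimised structures have 2.28 Å for C4-C1 and 2.05 Å for C8-N3 at the transition state of the hydrogen member, against 2.21 Å for C4-C1 and 2.02 Å for C8-N3 at the transition state of the nitro member. The two members are about the same in the C8-N3 distance and the mean share of their change in bond order that the two forming bonds have made, all at the transition state.

And at the other end of the diene, where C4 meets C1? Here the calculation has it that C4-C1 at the transition state of the nitro member, 2.21 Å, is shorter than that bond at the transition state of the hydrogen member, 2.28 Å.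

How evenly do the two forming bonds change? The synchronicity at the transition state of the hydrogen member, 0.90, is smaller than that at the transition state of the nitro member, 0.98, and C8-N3 and C4-C1 are about equally far along at the transition state of the nitro member.

Where does each member end? In both products C6-C9 is drawn as a double bond, and C4-C6, C9-C8 and C1-N3 as single bonds. The reaction energy in electronic energy between the separate, relaxed molecules of the two sides at ωB97M-V/def2-TZVP//B3LYP-D3(BJ)/def2-SVP in the gas phase for the hydrogen member, -35.5 kcal/mol, is higher than that for the nitro member, -40.4 kcal/mol.

Does the C4-C1 distance at the transition state go along with the barrier in this pair?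

In this pair the lower barrier in electronic energy above the separated molecules at ωB97M-V/def2-TZVP//B3LYP-D3(BJ)/def2-SVP in the gas phase goes with the shorter C4-C1 distance at the transition state.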